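Let us start with what the forecaster has in front of it: the two drawn reactants, the two drawn products, the list of bonds that change, and the question. It has no geometry, no energy and no bond order. We draw `[CH:2]#[C:6][C:7](C)(N)[CH:4]=C` and `[H][H]` on the left of the board, `C=[CH2:4]` and `[CH2:2]=[C:6]=[C:7](C)N` on the right. To fix the names, partner A is `[H][H]`, which bears Ha and Hb, and partner B is `[CH:2]#[C:6][C:7](C)(N)[CH:4]=C`, which bears C2, C4, C6 and C7.

Reading the drawings, C7 is the carbon that carries the methyl group, the amino group, the vinyl group through C4 and the ethynyl group through C6. C4-Hb forms and C2-Ha forms. Ha-Hb breaks and C7-C4 breaks. The six reacting atoms close a ring at the transition state.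

Now the reasoning from the structures alone. The forecaster reasoned that dihydrogen would be a poor partner for such a transfer, since its bond was thought to be strong and nonpolar. It reasoned that this bond would have to stretch while the new bonds to carbon were still weak. The forecaster thought that the amino and methyl groups on C7 would ease the loosening of the bond to the vinyl carbon. Even so, it expected the transfer to be costly. For the geometry, the forecaster pictured C4 beginning to bind Hb with the dihydrogen partly broken. It expected C7-C4 to be stretched past a normal single bond but not yet severed. The forecaster judged that the breaking of C7-C4 would be the main cost and would be balanced by partly formed bonds to hydrogen, so it expected a central transition state.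

We turn to the optimised saddle point, beginning with the new bond at the vinyl carbon. There we find C4-Hb measuring 1.42 Å at the transition state, against C4-Hb measuring 1.09 Å at the product end of the path. The blind forecast of 1.50 Å for C4-Hb at the transition state came out 0.08 Å too long, which counts as a hit. Its twin at the alkyne end comes next: C4-Hb at the transition state, 1.42 Å, and C2-Ha, 1.41 Å, are about the same. The dihydrogen itself shows Ha-Hb measuring 0.76 Å at the reactant end of the path and Ha-Hb measuring 1.00 Å at the transition state.

Next we look at the carbon-carbon bond that has to go. The path starts with C7-C4 measuring 1.53 Å at the reactant end of the path, and the saddle point has C7-C4 measuring 1.67 Å at the transition state. For this distance, the forecast of 2.05 Å for C7-C4 came out 0.38 Å too long.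

How far has each bond come? A word on definitions before we answer: the charges are IAO charges and the bond orders are of Wiberg's kind, in the IAO basis, at B3LYP-D3(BJ)/def2-SVP. By that count, C4-Hb has covered 47% of the way to its product bond order at the transition state, and C2-Ha has covered 45% of the way to its product bond order. For the two breaking bonds, Ha-Hb has covered 59% of the way to its product bond order, whereas C7-C4 has covered 18% of the way to its product bond order. As to the sequence, along the path C4-Hb changes before C7-C4, and the path runs in one stage. Over all four, on average the four forming and breaking bonds stand at 42% of their change in bond order at the transition state. Regarding the place of the saddle point on the path, the blind forecast that the transition state would be central holds: this is a central transition state.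

That leaves the height. Our convention: barriers are counted from the complex of the two partners; unless something else is named they are given in electronic energy, in the gas phase, at ωB97M-V/def2-TZVP//B3LYP-D3(BJ)/def2-SVP. The change overall is a reaction energy of -20.2 kcal/mol in electronic energy between the minima at the two ends of the path at ωB97M-V/def2-TZVP//B3LYP-D3(BJ)/def2-SVP in the gas phase. Two other functionals come before the reference value: we have a barrier of 50.8 kcal/mol in electronic energy above the complex of the two partners at B3LYP-D3(BJ)/def2-SVP in the gas phase. We also have a barrier of 62.1 kcal/mol in electronic energy above the complex of the two partners at M06-2X/def2-TZVP//B3LYP-D3(BJ)/def2-SVP in the gas phase. The reference calculation yields a barrier of 62.6 kcal/mol in electronic energy above the complex of the two partners at ωB97M-V/def2-TZVP//B3LYP-D3(BJ)/def2-SVP in the gas phase. The blind forecast of 44.0 kcal/mol for the barrier in electronic energy above the complex of the two partners at ωB97M-V/def2-TZVP//B3LYP-D3(BJ)/def2-SVP in the gas phase came out 18.6 kcal/mol too low.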